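`O=[S:2](c1ccco1)c1ccco1.C[C:5](=[O:9])[O:8][OH:4]`

Which bonds have to be made and broken among S2, O4, O8, O9 and H4? You can read them off the reaction as drawn: `O=[S:2](c1ccco1)c1ccco1.C[C:5](=[O:9])[O:8][OH:4]>>O=[S:2](c1ccco1)(c1ccco1)=[O:4].C[C:5]([OH:9])=[O:8]`.

The step drawn here, read from left to right, is an oxidation of a sulfoxide to a sulfone by a peracid.

The barrier is computed for the neutral sulfoxide and the neutral peracid in the gas phase, so it gives no rate, and this step alone does not show how a sulfoxide compares with its sulfide.

Take the sulfoxide, `O=[S:2](c1ccco1)c1ccco1`. What does S2 carry? It has one oxygen, drawn with a double bond, and two furan rings. Each of these is a five-membered ring of four carbons and one oxygen, and S2 sits on a ring carbon next to the ring oxygen. Now look at the peracid, `C[C:5](=[O:9])[O:8][OH:4]`. C5 bears a methyl group, a double bond to O9 and a single bond to O8. O8 is joined to O4 through the peroxide link, and O4 carries H4.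

So what must you change? Two bonds form, S2-O4 and H4-O9, and two break, O4-H4 and O4-O8. Follow H4 and you see that it starts on O4 and ends on O9, the oxygen drawn with the double bond to C5. Follow O4 and you see that it ends on S2, with both of its old bonds gone. At C5, O8-C5 rises to a double bond and C5-O9 drops to a single bond.

What is new in the products? In the sulfone, `O=[S:2](=[O:4])(c1ccco1)c1ccco1`, S2 now bears a second doubly bonded oxygen, O4. The other product, `C[C:5](=[O:8])[OH:9]`, is acetic acid, and its hydroxyl group is O9 with the former H4.

Barriers from the separated molecules, in electronic energy, in the gas phase, on geometries optimised at B3LYP-D3(BJ)/def2-SVP.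

24.1 kcal/mol at M06-2X/def2-TZVP, 20.4 kcal/mol at ωB97M-V/def2-TZVP: this step's barrier moves by -3.7 kcal/mol between the two.

In its class, 44 steps computed alike, the same change comes to -3.4 kcal/mol in the median and to between -3.8 kcal/mol and -3.1 kcal/mol in eight of ten: this step lies inside that span.

In eight of ten or more of these steps the class's median, added to the barrier at M06-2X/def2-TZVP, gave the barrier at ωB97M-V/def2-TZVP to within 0.4 kcal/mol: on a next step of the class computed alike allow for that much.

With nothing added this step's barriers at M06-2X/def2-TZVP and at ωB97M-V/def2-TZVP lie 3.7 kcal/mol apart; the sum with the median, 20.7 kcal/mol, is 0.3 kcal/mol off, within the allowance.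

The 44 steps counted include this step.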